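The forecaster saw the structures, the bonds that change, the level, the medium and what was asked, and it saw no number from the calculation. The reaction in front of it was this: `c1ccc(cc1)/C=C/C(=O)/[C:5]([CH2:2])=[C:7](/C=C/c1ccccc1)O.COC(=O)[CH:9]=[CH2:4]>>O=C(/C=C/c1ccccc1)/[C:5](=[C:7](/C=C/c1ccccc1)O)[CH2:2][CH2:4][CH:9]C(=O)OC`. The step is an attack of a carbon radical on an alkene with an acceptor group.

As drawn, the substrate carries a radical at the methylene carbon C2, which hangs on C5. C5 also bears a carbonyl group with a styryl arm, and C5 is double-bonded to C7, which bears a hydroxyl group and a second styryl arm. In the methyl acrylate, C4 is the bare methylene end of the double bond and C9 bears the ester group. C2-C4 is the one bond drawn as forming, and the product drawing puts the radical on C9.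

The forecaster reasoned that this radical would be far from a simple alkyl radical. It reasoned that spin at C2 would be shared with C7 and would spread through the styryl arm into the phenyl ring. Forming the new bond should pull all that spin out of the extended system, and the ester group should give back only a modest stabilisation. The forecaster concluded that the step would be mildly exothermic or close to thermoneutral, and that the barrier would be considerably higher than for a reactive alkyl radical. It assumed that the two partners would be bound to each other by attraction between their conjugated parts, and that some of this binding would be lost at the saddle point. It expected this loss to add to the intrinsic barrier of a highly delocalised radical. With little energy released, the transition state should be somewhat later than for reactive radicals, and the forming bond should be a little shorter than in early additions.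

Now to the calculation. On the energies themselves, gas-phase electronic energy is meant, measured from the complex of both partners. The neural network potential OrbMol v2 gave both energies and geometries.

The computation gives a 14.7 kcal/mol barrier, and the blind forecast of 15.0 kcal/mol for the barrier came out 0.3 kcal/mol too high. For the step as a whole, the computed figure is a -10.7 kcal/mol reaction energy, from the first minimum to the last. The start is one located arrangement of the partners, in one conformer, which need not be the lowest.

Next come the bonds around the reacting carbons. The optimised reactant side has C4-C9 at 1.33 Å at the start of the path, C5-C2 measuring 1.35 Å at the path's reactant end and C5-C7 measuring 1.44 Å in the path's first minimum. The new bond appears in the product with C2-C4 at 1.55 Å at the product end of the path, alongside C4-C9 measuring 1.48 Å at the end of the path, C5-C2 measuring 1.51 Å at the path's end and C5-C7 measuring 1.38 Å at the product end. Between those two pictures stands the saddle point, with a C4-C9 length of 1.36 Å in the transition structure, C5-C2 measuring 1.42 Å at the saddle and C5-C7 measuring 1.40 Å at the saddle. Between the two carbons that join, the same structure has C2-C4 at 2.16 Å in the transition state, and the guess of 2.22 Å for C2-C4 turned out 0.06 Å too long. The potential approximates ωB97M-V/def2-TZVPD.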